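Which bonds change in the step `N#CC[CH2:4][C:8](=O)[N:2]=[N+:3]=[N-:1]>>N#CC[CH2:4][N:2]=[C:8]=O.[N:3]#[N:1]`, and how high is its barrier?

C4-N2 has to be made, and C4-C8 and N2-N3 have to be broken. That is one bond formed and two broken, all three at the azide end of the chain. The reactant is an acyl azide: the carbonyl carbon C8 carries the oxygen, the methylene carbon C4 and the azide nitrogen N2, and the azide runs on through N3, with a formal plus charge, to the terminal N1, with a formal minus charge. Now read the two sides of the arrow atom by atom. C4 starts on C8 and ends on N2, so the carbon chain that bears the cyano group changes its point of attachment from carbon to nitrogen. N2 has two heavy neighbours on each side of the arrow: C8 and N3 in the reactant, C8 and C4 in the product. C8 goes from three neighbours to two, the oxygen and N2. With C4 gone from it, C8 is the centre of an isocyanate unit, and C8-N2 rises to a double bond. N2-N3 breaks, and N3 and N1 leave as a separate molecule of dinitrogen; N3-N1, drawn as a double bond in the azide, is a triple bond there. The formal charges of the azide are gone from both products, and one molecule thus gives two. The cyano group, the methylene next to it and the oxygen on C8 keep their bonds as drawn. Everything that has to change lies at five atoms: C4, C8, N2, N3 and N1.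

No structure was relaxed in a solvent: each number there rests on single points at the gas-phase geometries and is set against the gas phase; energies are electronic, at B3LYP-D3(BJ)/def2-SVP, the barrier counted from the minimum at the reactant end of the path; 0.5 kcal/mol or less counts as about the same. The calculation finds a barrier of 37.0 kcal/mol in the gas phase for this step. For acetonitrile, the conductor-like model lowers the barrier by 0.6 kcal/mol; SMD lowers it by 0.1 kcal/mol: the second counts as about the same as in the gas phase. For toluene, the conductor-like model lowers the barrier by 0.3 kcal/mol; SMD raises it by 0.1 kcal/mol: both count as about the same as in the gas phase. Acetonitrile and toluene leave the barrier about where the other does, 0.3 kcal/mol apart, both in the conductor-like model. The charges are IAO charges. The labelled atoms are, as drawn, the methylene carbon C4, the carbonyl carbon C8 and the three azide nitrogens N2, N3 and N1; at them C4-N2 forms, C4-C8 and N2-N3 break, C8-N2 rises to a double bond, and N3-N1 is a triple bond in the dinitrogen. At the transition state the labelled atoms bear 0.42 e less charge, signs aside, than at the reactant end of the path. In every 100 steps computed alike whose labelled atoms bear over 0.10 e less charge, signs aside, at the transition state, acetonitrile in the conductor-like model lowers the barrier in 31, raises it in 33 and leaves it about the same in 36: this step belongs to the 31 with the lower barrier; in SMD acetonitrile leaves this step's barrier about the same. With the geometries unchanged, a better level, ωB97M-V/def2-TZVP, gives this step a gas-phase barrier of 28.3 kcal/mol.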